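`CO[C:4]([C:7](C)=[CH2:5])=[CH2:8].[CH2:1]=[O:6]>>CO[C:4]1=[C:7](C)[CH2:5][CH2:1][O:6][CH2:8]1`

`CC[C:4]([C:7](C)=[CH2:5])=[CH2:8].[CH2:1]=[O:6]>>CC[C:4]1=[C:7](C)[CH2:5][CH2:1][O:6][CH2:8]1`

Each of the two reactions drawn here, read from left to right, is a hetero-Diels-Alder reaction of a diene with a heterodienophile.

The single change between the two structures is the group on C4: a methoxy group in the methoxy member, an ethyl group in the ethyl member. Each diene is a chain of four carbons, C5, C7, C4 and C8, with double bonds at C5-C7 and C4-C8 and a methyl group on C7. The heterodienophile in both is formaldehyde, with its double bond at C1-O6. Two bonds form, C5-C1 and C8-O6, and no bond breaks. C5-C7 drops to a single bond, C4-C8 drops to a single bond, C1-O6 drops to a single bond, and C7-C4 rises to a double bond. C4 takes part in neither new bond; it stands next to C8, the diene end joined to O6. Each product is a six-membered ring of C4, C7, C5, C1, O6 and C8, with the methoxy or ethyl group on C4.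

The two barriers have one kind of zero: the separated molecules; two barriers that lie 1.0 kcal/mol or less apart count as too close to call; the kind of energy and the medium stay the same throughout: electronic energy, in the gas phase; one set of geometries, from B3LYP-D3(BJ)/def2-SVP, serves both levels.

At B3LYP-D3(BJ)/def2-SVP one finds a barrier of 19.3 kcal/mol for the methoxy member and of 16.0 kcal/mol for the ethyl member: the two lie 3.3 kcal/mol apart, and the ethyl member has the lower barrier.

For the methoxy member the barrier at ωB97M-V/def2-TZVP is 25.5 kcal/mol, for the ethyl member it is 22.3 kcal/mol, a gap of 3.2 kcal/mol with the ethyl member as the lower.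

Set against B3LYP-D3(BJ)/def2-SVP, ωB97M-V/def2-TZVP moves the methoxy member's barrier by +6.2 kcal/mol and the ethyl member's by +6.3 kcal/mol; the ethyl member's barrier less the methoxy member's makes a gap of -3.3 kcal/mol before the change and of -3.2 kcal/mol after, a move of 0.1 kcal/mol.

Taking the counted pairs of the class together, 509 pairs of 516 reactions, a gap moves by 0.5 kcal/mol in the median where a barrier moves by 5.1 kcal/mol (sizes alone), and by 0.9 kcal/mol or less in eight pairs of ten; among the 357 pairs with a called gap at B3LYP-D3(BJ)/def2-SVP the order is the same at ωB97M-V/def2-TZVP for 331, the other way round for 1 and too close to call for 25; this pair is one of those counted.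

Turning to a further pair of the class, the gap at B3LYP-D3(BJ)/def2-SVP stands for the gap at ωB97M-V/def2-TZVP, give or take 0.9 kcal/mol in eight cases of ten; a single barrier is another matter: its median move, 5.1 kcal/mol, is at least twice the gap's, 0.5 kcal/mol; these numbers are on the change of level alone, not on how true either level is.

With 0.1 kcal/mol, the move of this pair's gap lies within the 0.9 kcal/mol that eight of ten keep; the order of the two holds, with the ethyl member the lower at B3LYP-D3(BJ)/def2-SVP as at ωB97M-V/def2-TZVP.

How often such an estimate holds was counted on some computed cases of the class; for further cases it may hold less often.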